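How high is the barrier for `C=[C:3](/[C:2](N)=[CH:4]\C)[CH:7](O)[NH2:9]>>[H]/[N:9]=[CH:7]\O.C=[C:3]=[C:2](N)[CH2:4]C`, and what does its transition state look like?

The forecaster thought of a retro-ene fragmentation on seeing these structures. Let us read the drawing slowly, the way it had to. C7 carries a hydroxyl group and the nitrogen N9, and it is joined to C3. C3 carries a methylene end and is joined to C2, and C2 bears an amino group and a double bond to C4. On the right of the arrow the molecule has come apart into two molecules: a small fragment with a double bond between C7 and N9, and an allene with C3 at its centre. You can now list what has to happen. C4-H9 forms, N9-H9 breaks and C7-C3 breaks, while C7-N9 rises to a double bond, C2-C3 gains double-bond character and C2-C4 drops to a single bond. The atoms H9, N9, C7, C3, C2 and C4 make up the ring of six atoms at the transition state.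

The forecaster reasoned that the two heteroatoms on C7 should make the carbon-carbon cleavage easier than in a hydrocarbon case. It expected the barrier to sit somewhat below that of such a case. The forecaster judged that the allene and the splitting of one molecule into two would make the step cost energy overall. The forecaster concluded that the transition state should be late. The forecaster pictured C7-C3 as largely gone by then, with H9 still closer to N9 than to C4 but on its way.

Now let us walk round the ring in the calculation. The saddle point it locates has a single imaginary frequency of 483i cm-1, and the path has a single stage. Start with the bond that loses the hydrogen: N9-H9 goes from an N9-H9 distance of 1.02 Å at the reactant end of the path to an N9-H9 distance of 1.77 Å at the transition state. The forecast of 1.30 Å for N9-H9 was 0.47 Å too short. Now take the carbon-carbon bond that breaks: C7-C3 goes from a C7-C3 distance of 1.52 Å at the reactant end of the path to a C7-C3 distance of 1.82 Å at the transition state. The forecast of 2.15 Å for C7-C3 was 0.33 Å too long. The hydrogen's new partner comes next, with a C4-H9 distance of 1.17 Å and then a C4-H9 distance of 1.11 Å at the product end of the path.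

Lengths alone leave open how far each bond has travelled, so we turn to bond orders, and here the charges are IAO charges and the bond orders are of Wiberg's kind, in the IAO basis. The saddle point carries a C4-H9 bond order of 0.73 at the transition state, an N9-H9 bond order of 0.18 and a C7-C3 bond order of 0.58. Around them stand a C7-N9 bond order of 1.40, a C2-C3 bond order of 1.25 and a C2-C4 bond order of 1.12. Put as progress, C4-H9 has made 78% of its change in bond order. Likewise, N9-H9 has made 81% of its change in bond order. For the carbon-carbon bond, C7-C3 has made 40% of its change in bond order. On average the three forming and breaking bonds stand at 66% of their change in bond order. The blind forecast that the transition state would be late holds: this is a late transition state.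

Look next at the sequence round the ring. Along the path N9-H9 changes before C7-C3, and along the path N9-H9 and C4-H9 change together. The structure also comes with a synchronicity of 0.80 at the transition state. The imaginary mode tells you what moves at the top of the pass: of the stretching of the three forming and breaking bonds in the imaginary mode, N9-H9 makes up 55%. For the carbon-carbon bond, of the stretching of the three forming and breaking bonds in the imaginary mode, C7-C3 makes up 36%. The remainder belongs to the new bond: of the stretching of the three forming and breaking bonds in the imaginary mode, C4-H9 makes up 9%.

You can follow the travelling hydrogen by its charge as well, from H9 with a charge of 0.23 e at the reactant end of the path to H9 with a charge of 0.16 e at the transition state. Its old partner runs from N9 with a charge of -0.54 e at the reactant end of the path to N9 with a charge of -0.61 e at the transition state.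

That brings us to your first question, the energy. To fix the terms, barriers are counted from the minimum at the reactant end of the path; unless something else is named they are given in electronic energy, in the gas phase, at B3LYP-D3(BJ)/def2-SVP. For the step as a whole, the calculation gives a reaction energy in electronic energy between the minima at the two ends of the path at B3LYP-D3(BJ)/def2-SVP in the gas phase that comes to 21.5 kcal/mol. The climb to the saddle point appears as a barrier of 56.9 kcal/mol in electronic energy above the minimum at the reactant end of the path at M06-2X/def2-TZVP//B3LYP-D3(BJ)/def2-SVP in the gas phase. A second estimate of it is a barrier of 56.6 kcal/mol in electronic energy above the minimum at the reactant end of the path at ωB97M-V/def2-TZVP//B3LYP-D3(BJ)/def2-SVP in the gas phase. Finally, the home convention yields a barrier of 51.2 kcal/mol in electronic energy above the minimum at the reactant end of the path at B3LYP-D3(BJ)/def2-SVP in the gas phase. The blind forecast of 38.0 kcal/mol for the barrier in electronic energy above the minimum at the reactant end of the path at B3LYP-D3(BJ)/def2-SVP in the gas phase was 13.2 kcal/mol too low.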